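Exam question: how far have the three changing bonds of `CS[Si:1]SC.CC[SiH3:9]>>CC[SiH2:9][SiH:1](SC)SC` come at the transition state, and what does the step cost?

As drawn, from left to right, this step is an insertion of a silylene into the Si-H bond of a hydrosilane. The silylene in this step bears two groups bonded through sulfur on its silicon. Partner A is `CS[Si:1]SC`, which bears Si1, and partner B is `CC[SiH3:9]`, which bears H9 and Si9.

Start from the drawn structures. Si1 carries two sulfur atoms, each of which bears a methyl group, and nothing else. Si9 carries an ethyl group and three hydrogens, and H9 is one of these three. On the right-hand side Si1 has four neighbours: the two sulfur atoms, Si9 and the former H9. Si9 keeps its ethyl group and its other two hydrogens. Reading the two sides against each other, Si1-Si9 forms, Si1-H9 forms and Si9-H9 breaks. Both new bonds end on Si1, and H9 is the atom shared by the forming Si1-H9 and the breaking Si9-H9.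

This leaves several questions open. How long are these bonds at the saddle point, and how far has each come? Which partner gives charge to the other? What does it take to bring both partners into that geometry, and how high is the barrier?

Take the lengths. The optimised transition state has 2.43 Å for Si1-Si9 and 1.66 Å for Si1-H9 and 1.76 Å for Si9-H9 at the transition state. The product end of the path has Si1-Si9 measuring 2.36 Å at the product end of the path and Si1-H9 measuring 1.49 Å. The breaking bond starts from Si9-H9 measuring 1.49 Å at the reactant end of the path.

How far has each bond come? By bond order is meant the Wiberg bond order in the IAO basis, by charge the IAO charge. The bond order of Si1-Si9 at the transition state, 0.59, and that of Si1-H9, 0.59, are about the same, and the breaking bond stands at an Si9-H9 bond order of 0.35 at the transition state. The three forming and breaking bonds have made 64% of their change in bond order on average, and Si1-H9 and Si9-H9 are about equally far along at the transition state. Where does the saddle point lie between the two ends? The transition state is late, and the path runs in one stage.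

Which partner gives charge? Partner B has given up 0.15 e of charge at the transition state, and partner A has taken up 0.15 e of charge at the transition state.

Now the energies. Unless something else is named, an energy here is an electronic energy at B3LYP-D3(BJ)/def2-SVP in the gas phase and a barrier is counted from the complex of the two partners. On the orbital side, the gap from the HOMO of partner A to the LUMO of partner B, 7.4 eV, is larger than the gap from the HOMO of partner B to the LUMO of partner A, 6.4 eV. What does it cost to bend each partner into its shape at the saddle point? The electronic distortion energy of partner B at B3LYP-D3(BJ)/def2-SVP in the gas phase, 22.3 kcal/mol, is larger than that of partner A, 17.5 kcal/mol. Against this cost stands an electronic interaction energy of -26.1 kcal/mol between the two distorted partners at the transition state at B3LYP-D3(BJ)/def2-SVP in the gas phase.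

How high is the step? The calculation gives a barrier of 20.2 kcal/mol at B3LYP-D3(BJ)/def2-SVP in the gas phase, in electronic energy, above the complex of the two partners. Where does the step end? The path closes with a reaction energy of -24.2 kcal/mol at B3LYP-D3(BJ)/def2-SVP in the gas phase, in electronic energy, between the minima at the two ends of the path.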